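A: Start with the reactant as drawn, `C=[C:5](O)[CH:3](C)[N:8]=[CH2:4]`. C3 is a saturated carbon with a methyl group on it. It is joined on one side to C5 and on the other to N8. C5 carries a hydroxyl group and a double bond to a terminal methylene carbon. N8 is double bonded to C4, and H4 sits on C4.

B: And the products?

A: `C[CH:3]=[N+:8]=[CH-:4]` and `C=[CH:5]O`. C5-H4 forms, C4-H4 breaks, C3-C5 breaks. The fragment that keeps the nitrogen is drawn with a positive formal charge on N8 and a negative one on C4, and with double bonds from N8 to both of its carbon neighbours.

B: Count the ring for me.

A: H4, C4, N8, C3, C5: the reacting atoms form a ring of five.

B: What would one expect from that, without numbers?

A: The forecaster reasoned that a ring of five atoms is a tighter array for passing a hydrogen than the usual six and should push the barrier up. It reasoned that cutting a carbon-carbon single bond to leave a charge-separated fragment would be costly. The forecaster judged the product side to be high in energy, so it expected a late transition state.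

B: And the sequence of events?

A: The forecaster expected the hydrogen to move ahead of the carbon-carbon cleavage, so that C5-H4 would change before C3-C5. It thought the motions would be staggered enough that the path would run in two stages, with hydrogen shift first and scission second.

B: Then walk the path. Conventions before anything else.

A: For the energies, the level is B3LYP-D3(BJ)/def2-SVP in the gas phase and the energies are given in electronic energy, unless something else is named; a barrier is counted from the minimum at the reactant end of the path. For the bonds, bond orders are Wiberg bond orders in the IAO basis.

B: Take a point on the way up. Where do H4 and the two carbons C3 and C5 stand?

A: 25% into the stretch of the path in which the bonds change, the electronic energy at B3LYP-D3(BJ)/def2-SVP in the gas phase stands at 47.9 kcal/mol above the minimum at the reactant end of the path; C5-H4 is 1.78 Å long (bond order 0.11), C4-H4 is 1.14 Å long (0.83), C3-C5 is 1.96 Å long (0.73).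

B: Where along that stretch is the top?

A: The calculation gives this: the transition state comes at 48% of the stretch of the path in which the bonds change. On its character: the blind forecast that the transition state would be late holds: judged by how far the bond changes have come, the transition state is late.

B: How high is it?

A: The calculation gives a 70.2 kcal/mol barrier in electronic energy above the minimum at the reactant end of the path at B3LYP-D3(BJ)/def2-SVP in the gas phase. A second level on the same geometry gives a 78.5 kcal/mol barrier in electronic energy above the minimum at the reactant end of the path at ωB97M-V/def2-TZVP//B3LYP-D3(BJ)/def2-SVP in the gas phase.

B: Against the guess?

A: On the height: the blind forecast of 57.0 kcal/mol for the barrier in electronic energy above the minimum at the reactant end of the path at B3LYP-D3(BJ)/def2-SVP in the gas phase came out 13.2 kcal/mol too low.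

B: Now the two bonds to H4. How does the hydrogen change partners?

A: According to the calculation, along the path C5-H4 and C4-H4 change together.

B: And the hydrogen transfer set against the carbon-carbon cleavage?

A: On the sequence: the blind forecast that C5-H4 would change before C3-C5 along the path has the numbers leaning against it: the bond orders at the point on the way up put C3-C5 ahead, though the lead is not large enough on every measure for a firm call.

B: What about the shape of the path as a whole?

A: On that point: the forecast that the path would run in two stages does not hold: the path runs in one stage.

B: Finish at the product end. What remains between the fragments, and what is the energy there?

A: 97% into the stretch of the path in which the bonds change, the electronic energy at B3LYP-D3(BJ)/def2-SVP in the gas phase stands at 54.7 kcal/mol above the minimum at the reactant end of the path; C5-H4 is 1.10 Å long (bond order 0.86), C4-H4 is 1.98 Å long (0.07), C3-C5 is 2.51 Å long (0.07).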